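The problem: in `[H]/[N:4]=[C:5](\N)[NH:9][CH2:1]C>>[H]/[N:9]=[C:5](/N)[NH:4][CH2:1]C` the ethyl group of a guanidine changes its nitrogen. How high is the barrier, and how long are C1-N4 and C1-N9 at the transition state? The answer is wanted in the following convention. Bond orders (Wiberg, IAO basis) and IAO charges are ours, at B3LYP-D3(BJ)/def2-SVP on the geometries of the RGD1 data set. The saddle point and the energies are that set's own: electronic energies at B3LYP-D3/TZVP in the gas phase, each side as the set optimised it. The set assigned the saddle point to this reaction with a trained classifier, and it reports no path followed from it at a DFT level.

Which bonds change? In the reactant the methylene carbon C1 is bonded to N9, an amino nitrogen on C5, and N4 is the imino nitrogen on the same carbon. In the product C1 is bonded to N4, and N9 is the imino nitrogen. So C1-N4 forms and C1-N9 breaks. The reacting atoms C1, N9, C5 and N4 form a ring of four atoms at the transition state.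

What does the product side tell? Reactant and product are both ethylguanidines. The forecaster reasoned that the two sides should lie close in energy, so that the two partial bonds to C1 should come out alike. It reasoned that the differing imine configuration should leave the forming bond somewhat longer than the breaking one.

How would the carbon sit between the nitrogens? The forecaster argued that both nitrogens would have to bind the same side of C1, with poor overlap. The forecaster pictured an ethyl cation over a delocalised anion, which it thought costly without a medium. It expected the third amino group and the methyl group on C1 to bring the barrier down somewhat. The partial bonds should then be much longer than an ordinary single bond.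

How high is the barrier? The calculation finds a barrier of 70.7 kcal/mol above the reactant. The blind forecast of 76.0 kcal/mol for the barrier came out 5.3 kcal/mol too high. The two sides are set against each other by a reaction energy that comes to 0.0 kcal/mol. For the back reaction there is a 70.7 kcal/mol reverse barrier above the product.

How long are the two partial bonds? The optimised saddle point has lengths of 2.21 Å for C1-N4 and 2.22 Å for C1-N9 at the transition state. On the forming bond: the forecast of 2.17 Å for C1-N4 came out 0.04 Å too short, which counts as a hit. The forecast of 2.12 Å for C1-N9 came out 0.10 Å too short, which counts as a hit.

In short: a barrier of 70.7 kcal/mol above the reactant at B3LYP-D3/TZVP; C1-N4 at 2.21 Å and C1-N9 at 2.22 Å at the transition state.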